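Read as drawn, both partners carry their groups on the atoms that react. The reaction is `CC[N:8]=[N+:5]=[N-:3].C/[CH:4]=[CH:7]/[N+](=O)[O-]>>CC[N:8]1[N:5]=[N:3][C@@H:4](C)[C@@H:7]1[N+](=O)[O-]`. In the azide `CC[N:8]=[N+:5]=[N-:3]`, an ethyl group sits on N8, the substituted end of the chain. N5 stands in the middle with a formal positive charge, and N3 at the far end has a formal negative charge and no substituent. In the alkene `C/[CH:4]=[CH:7]/[N+](=O)[O-]`, C7 holds the nitro group and C4 holds a methyl group, and these two groups stand trans across the double bond.

Either end of the azide can meet either alkene carbon, and this is the fork. On the nitro-bearing carbon at substituted nitrogen path, N8-C7 and N3-C4 form, giving `CC[N:8]1[N:5]=[N:3][C@@H:4](C)[C@@H:7]1[N+](=O)[O-]`. On the nitro-bearing carbon at terminal nitrogen path, N8-C4 and N3-C7 form, giving `CC[N:8]1[N:5]=[N:3][C@H:7]([N+](=O)[O-])[C@H:4]1C`. Each product has a ring of five atoms, with a double bond between N5 and N3. In each, C7-C4 drops to a single bond and N8-N5 drops to a single bond. C7 keeps the nitro group, C4 keeps the methyl group and N8 keeps the ethyl group on both paths. The two rings differ in which carbon is joined to which nitrogen.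

The forecaster reasoned that the nitro group would polarise the alkene and make C4 the electrophilic carbon. The forecaster mistook N3 for the nucleophilic end, which in an azide is the substituted nitrogen, here N8. On that mistaken premise, pairing N3 with C4 should let the nitro group stabilise the negative charge developing on C7. The forecaster argued from the same premise that the rival pairing would force N3 onto the carbon least able to accept it. The forecaster expected that the nitro-bearing carbon at substituted nitrogen path would have the lower barrier. The forecaster judged that a clear margin would separate the two paths.

For the energies that follow, energies are given in electronic energy at ωB97M-V/def2-TZVP//B3LYP-D3(BJ)/def2-SVP in the gas phase and a barrier is counted from the separated molecules, unless something else is named. The blind forecast that the nitro-bearing carbon at substituted nitrogen path would have the lower barrier does not hold: the barrier in electronic energy above the separated molecules at ωB97M-V/def2-TZVP//B3LYP-D3(BJ)/def2-SVP in the gas phase on the nitro-bearing carbon at terminal nitrogen path, 14.6 kcal/mol, is lower than that on the nitro-bearing carbon at substituted nitrogen path, 17.4 kcal/mol. On the size of the separation, the blind forecast of 2.5 kcal/mol for the gap by which the nitro-bearing carbon at substituted nitrogen path would lie below the other, both barriers taken in electronic energy above the separated molecules at ωB97M-V/def2-TZVP//B3LYP-D3(BJ)/def2-SVP in the gas phase, came out 5.3 kcal/mol too large.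

What do the two transition states look like? In each, the reacting atoms form a ring of five atoms. For the progress of the new bonds, bond orders are Wiberg bond orders in the IAO basis, at B3LYP-D3(BJ)/def2-SVP.

Take the nitro-bearing carbon at substituted nitrogen path. N8-C7 at the transition state of the nitro-bearing carbon at substituted nitrogen path, 2.12 Å, is longer than N3-C4, 2.03 Å. Counted in bond order, N8-C7 stands at 33% of its change in bond order at the transition state of the nitro-bearing carbon at substituted nitrogen path, and N3-C4 stands at 43% of its change in bond order.

The rival path has its own pair of distances. N3-C7 at the transition state of the nitro-bearing carbon at terminal nitrogen path, 2.25 Å, is longer than N8-C4, 2.01 Å. Counted in bond order, N8-C4 stands at 43% of its change in bond order at the transition state of the nitro-bearing carbon at terminal nitrogen path, and N3-C7 stands at 30% of its change in bond order. As for the position along the path, the transition state is early in both paths.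

With both saddle points described, the two barriers can be set side by side. In the calculation, the barrier in electronic energy above the separated molecules at ωB97M-V/def2-TZVP//B3LYP-D3(BJ)/def2-SVP in the gas phase of the nitro-bearing carbon at terminal nitrogen path lies 2.8 kcal/mol below that of the nitro-bearing carbon at substituted nitrogen path. The nitro-bearing carbon at terminal nitrogen path is favoured over the nitro-bearing carbon at substituted nitrogen path, of the paths computed.

The two rings can be compared as products too. The reaction energy in electronic energy between the separate, relaxed molecules of the two sides at ωB97M-V/def2-TZVP//B3LYP-D3(BJ)/def2-SVP in the gas phase on the nitro-bearing carbon at substituted nitrogen path, -32.7 kcal/mol, is lower than that on the nitro-bearing carbon at terminal nitrogen path, -29.3 kcal/mol.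

The level used for the geometries supplies a further comparison of the barriers. The barrier in electronic energy above the separated molecules at B3LYP-D3(BJ)/def2-SVP in the gas phase on the nitro-bearing carbon at terminal nitrogen path, 9.1 kcal/mol, is lower than that on the nitro-bearing carbon at substituted nitrogen path, 10.6 kcal/mol.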